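`CN(C)[C:1]([O:7][CH2:9][CH:6]=[CH2:8])=[S:2]`

What changes in this molecule when it rearranges, and how high is the barrier of the step?

Look at what sits around the reacting atoms: a dimethylamino group stands on C1, C1 also bears S2 and O7, and an allyl chain stands on O7, in `CN(C)[C:1]([O:7][CH2:9][CH:6]=[CH2:8])=[S:2]>>CN(C)[C:1](=[O:7])[S:2][CH2:8][CH:6]=[CH2:9]`. As drawn, from left to right, this step is a concerted [3,3] rearrangement of an O-allylic thiono compound to the S-allylic thiolo compound. The reactant has C1 double-bonded to S2 and single-bonded to O7. The chain runs from O7 to the methylene carbon C9, on to C6, and ends in the terminal methylene carbon C8, which is double-bonded to C6. At the saddle point the reacting atoms C1, O7, C9, C6, C8 and S2 form a ring of six atoms, a chair. Between reactant and product, S2-C8 forms and O7-C9 breaks. S2-C1 drops to a single bond and C1-O7 rises to a double bond, and C1 now bears a carbonyl oxygen. C6-C8 drops to a single bond and C9-C6 rises to a double bond, leaving C9 as the terminal methylene of an allyl chain that now stands on S2.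

Both barriers count from the reactant at its lowest located minimum, at B3LYP-D3(BJ)/def2-SVP, with geometries and harmonic frequencies of that level, as an ideal gas at 298.15 K and 1 atm; in this class one molecule passes through the saddle point. To reach a free energy of activation the electronic barrier is corrected for zero-point energy, for thermal enthalpy and, through minus the temperature times its change, for entropy. In free energy the barrier of this step reads 27.8 kcal/mol, in electronic energy 28.0 kcal/mol: they differ by the correction, -0.2 kcal/mol. 236 steps of the class are counted: their median correction is -0.9 kcal/mol, and four of five run from -1.6 kcal/mol to -0.1 kcal/mol; this step's correction lies inside that range. A margin of 0.8 kcal/mol around the electronic barrier less 0.9 kcal/mol took in at least four in five of these steps: keep it for a further step. Tried on this step: 28.0 kcal/mol with 0.9 kcal/mol taken off comes to 27.1 kcal/mol; the calculation gives 27.8 kcal/mol: 0.7 kcal/mol off, inside the margin.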